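Let us start from the ring in which the bonds change, five atoms at the saddle point of `COC(=O)[N:5]=[N+:1]=[N-:9].COC(=O)O[CH:3]=[C:4](C)C>>COC(=O)O[C@@H:3]1[N:5](C(=O)OC)[N:1]=[N:9][C:4]1(C)C`: N5, N1, N9, C4 and C3. As drawn, from left to right, this step is a 1,3-dipolar cycloaddition of an azide to an alkene. On the left we have a chain of three nitrogens, with the methoxycarbonyl group on N5, and an alkene whose C3 carries a hydrogen and the oxygen of the carbonate group, while C4 carries two methyl groups. Reading across the arrow, we see two bonds form, N5-C3 and N9-C4. N5-N1 drops to a single bond, and C3-C4 drops to a single bond too.

The saddle point and the minima on both sides are optimised at B3LYP-D3(BJ)/def2-SVP, and every other level we meet here is a single point on those geometries. That leaves us with two open questions. How high is the barrier of this step, and what is its reaction energy? And how far do those two numbers differ from one level to the next?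

What follows is electronic energy at B3LYP-D3(BJ)/def2-SVP in the gas phase, with each barrier counted from the separated molecules, wherever nothing else is named. We begin with the level of the geometries. The calculation gives a 13.5 kcal/mol barrier at B3LYP-D3(BJ)/def2-SVP in the gas phase, in electronic energy, above the separated molecules. Beside that barrier stands a -31.8 kcal/mol reaction energy at B3LYP-D3(BJ)/def2-SVP in the gas phase, in electronic energy, between the separate, relaxed molecules of the two sides.

Now we keep the structures and change the level. What does M06-2X/def2-TZVP make of this saddle point? Here we arrive at a 24.8 kcal/mol barrier at M06-2X/def2-TZVP//B3LYP-D3(BJ)/def2-SVP in the gas phase, in electronic energy, above the separated molecules. For the two ends of the step, this single point comes with a -31.0 kcal/mol reaction energy at M06-2X/def2-TZVP//B3LYP-D3(BJ)/def2-SVP in the gas phase, in electronic energy, between the separate, relaxed molecules of the two sides. As for the shift, from B3LYP-D3(BJ)/def2-SVP to M06-2X/def2-TZVP//B3LYP-D3(BJ)/def2-SVP the barrier, counted from the separated molecules, rises by 11.3 kcal/mol; both barriers are in electronic energy in the gas phase.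

One more level remains on the same structures. What do we find there? The single point at the saddle gives a 21.4 kcal/mol barrier at ωB97M-V/def2-TZVP//B3LYP-D3(BJ)/def2-SVP in the gas phase, in electronic energy, above the separated molecules. At the two ends of the step we have a -35.5 kcal/mol reaction energy at ωB97M-V/def2-TZVP//B3LYP-D3(BJ)/def2-SVP in the gas phase, in electronic energy, between the separate, relaxed molecules of the two sides. And the shift for this last barrier? From B3LYP-D3(BJ)/def2-SVP to ωB97M-V/def2-TZVP//B3LYP-D3(BJ)/def2-SVP the barrier, counted from the separated molecules, rises by 7.9 kcal/mol; both barriers are in electronic energy in the gas phase.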